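`CC[C:1](=O)[O:2]/[C:3](C)=[N:7]/c1cccc(C(F)(F)F)c1`

A: Look at what sits on the reacting atoms. C1 carries an ethyl group and a carbonyl oxygen and is bonded to O2. C3 carries a methyl group, is bonded to O2 on one side and is double-bonded to N7 on the other. N7 carries an aryl ring with a trifluoromethyl group in the meta position.

B: So O2 and N7 share C3. Write out the step.

A: `CC[C:1](=O)[O:2]/[C:3](C)=[N:7]/c1cccc(C(F)(F)F)c1>>CC[C:1](=O)[N:7](c1cccc(C(F)(F)F)c1)[C:3](C)=[O:2]`

A: The step drawn here, read from left to right, is a Mumm rearrangement.

B: Which bonds change?

A: N7-C1 forms and O2-C1 breaks. C3-O2 rises to a double bond, and C3-N7 drops to a single bond.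

B: What would one expect of the climb from the structures alone?

A: The forecaster pictured N7 reaching C1 through a tight ring of N7, C3, O2 and C1. The forecaster reasoned that the trifluoromethyl group would make N7 a weaker nucleophile. It thought that a migration of this kind would be slow.

B: And the energy of the whole step?

A: The forecaster argued that the strong carbonyl formed at C3 would carry the step downhill.

B: Then fix the terms for the numbers.

A: The setting, unless another is named: electronic energy, ωB97M-V/def2-TZVP//B3LYP-D3(BJ)/def2-SVP, the gas phase, with a barrier measured from the minimum at the reactant end of the path.

B: How high is the saddle point?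

A: The calculation finds a barrier of 18.2 kcal/mol at ωB97M-V/def2-TZVP//B3LYP-D3(BJ)/def2-SVP in the gas phase, in electronic energy, above the minimum at the reactant end of the path.

A: The blind forecast of 31.0 kcal/mol for the barrier in electronic energy above the minimum at the reactant end of the path at ωB97M-V/def2-TZVP//B3LYP-D3(BJ)/def2-SVP in the gas phase turned out 12.8 kcal/mol too high.

B: What do other levels make of it?

A: Level after level on the same structures (the saddle point and the minima on both sides, from B3LYP-D3(BJ)/def2-SVP), the barrier in electronic energy above the minimum at the reactant end of the path in the gas phase reads 16.0 kcal/mol at B3LYP-D3(BJ)/def2-SVP, 16.5 kcal/mol at B3LYP/6-31G(d), 20.7 kcal/mol at M06-2X/6-31G(d), 20.5 kcal/mol at M06-2X/def2-TZVP and 18.2 kcal/mol at ωB97M-V/def2-TZVP.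

B: Take them one at a time, against the level of the geometry.

A: Set against B3LYP-D3(BJ)/def2-SVP, B3LYP/6-31G(d)//B3LYP-D3(BJ)/def2-SVP moves the barrier, counted from the minimum at the reactant end of the path, by 0.5 kcal/mol: the two values count as about the same; both barriers are in electronic energy in the gas phase.

B: The next one?

A: Set against B3LYP-D3(BJ)/def2-SVP, M06-2X/6-31G(d)//B3LYP-D3(BJ)/def2-SVP raises the barrier, counted from the minimum at the reactant end of the path, by 4.7 kcal/mol; both barriers are in electronic energy in the gas phase.

B: And the third?

A: Set against B3LYP-D3(BJ)/def2-SVP, M06-2X/def2-TZVP//B3LYP-D3(BJ)/def2-SVP raises the barrier, counted from the minimum at the reactant end of the path, by 4.5 kcal/mol; both barriers are in electronic energy in the gas phase.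

B: Last, a surrounding continuum.

A: At B3LYP-D3(BJ)/def2-SVP, in electronic energy, a conductor-like polarizable continuum model of acetonitrile in place of the gas phase moves the barrier, counted from the minimum at the reactant end of the path, by 0.7 kcal/mol: the two values count as about the same.

B: The second model of that medium?

A: At B3LYP-D3(BJ)/def2-SVP, in electronic energy, the SMD (solvation model based on density) continuum model of acetonitrile in place of the gas phase moves the barrier, counted from the minimum at the reactant end of the path, by 0.8 kcal/mol: the two values count as about the same.

B: A different medium?

A: At B3LYP-D3(BJ)/def2-SVP, in electronic energy, a conductor-like polarizable continuum model of toluene in place of the gas phase moves the barrier, counted from the minimum at the reactant end of the path, by 0.4 kcal/mol: the two values count as about the same.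

B: And its second model?

A: At B3LYP-D3(BJ)/def2-SVP, in electronic energy, the SMD (solvation model based on density) continuum model of toluene in place of the gas phase moves the barrier, counted from the minimum at the reactant end of the path, by 0.7 kcal/mol: the two values count as about the same.

B: Where does the step lead?

A: It ends at a reaction energy of -12.8 kcal/mol at ωB97M-V/def2-TZVP//B3LYP-D3(BJ)/def2-SVP in the gas phase, in electronic energy, between the minima at the two ends of the path.

B: And on the level of the geometry?

A: The two minima give a reaction energy of -14.5 kcal/mol at B3LYP-D3(BJ)/def2-SVP in the gas phase, in electronic energy, between the minima at the two ends of the path.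

A: The blind forecast of -11.0 kcal/mol for the reaction energy in electronic energy between the minima at the two ends of the path at ωB97M-V/def2-TZVP//B3LYP-D3(BJ)/def2-SVP in the gas phase turned out 1.8 kcal/mol too high, which counts as a hit.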